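Start with what you can read off the drawing: `[F:1][C:2][F:6].CC(C)(c1ccoc1)[C:5]#[CH:9]>>CC(C)(c1ccoc1)[C:5]1=[CH:9][C:2]1([F:1])[F:6]`. What sits on the reacting atoms? In `[F:1][C:2][F:6]`, C2 carries two fluorine atoms, F1 and F6, and no other substituent. In `[CH:9]#[C:5]C(C)(C)c1ccoc1`, C5 and C9 are the two ends of a triple bond. C9 is the terminal carbon and bears one hydrogen. C5 is bonded to a quaternary carbon, and that carbon carries two methyl groups and a furan ring. The step drawn here, read from left to right, is an addition of a singlet carbene to an alkyne (a cyclopropene forms). Which bonds change, then? You draw two new bonds, C2-C9 and C2-C5, both from the same carbon. They close a three-membered ring of C2, C5 and C9. C9-C5, triple in the alkyne, stands as the double bond of that ring. And what does each ring atom bear now? C2 has its two fluorine atoms, C5 has the quaternary carbon, and C9 has its hydrogen. Geometries from B3LYP-D3(BJ)/def2-SVP; on them electronic energies in the gas phase, barriers from the separated molecules. This step's barrier reads 10.4 kcal/mol at M06-2X/def2-TZVP and 12.3 kcal/mol at ωB97M-V/def2-TZVP, a move by +1.9 kcal/mol. In its class the 112 steps computed alike have a median move of +1.6 kcal/mol; eight of ten of those steps lie between +1.0 kcal/mol and +1.9 kcal/mol: this step lies at the upper edge of that span. The class's median added to the barrier at M06-2X/def2-TZVP estimates the barrier at ωB97M-V/def2-TZVP for a next step computed alike, 0.6 kcal/mol being the allowance: among the steps counted the allowance covered eight of ten or more. Taken as it is, this step's barrier at M06-2X/def2-TZVP misses the one at ωB97M-V/def2-TZVP by 1.9 kcal/mol; with the median added it reads 12.0 kcal/mol and misses by 0.3 kcal/mol: within the allowance. This step is itself among the 112 steps counted.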